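The forecaster could see the structures, the bonds that change, the level and the medium; it could see no number of the calculation. The reaction as drawn is `CO[C:5]1=[CH:7][C@H:4](OC(C)=O)[C:8]1=O>>CO[C:5](/[CH:7]=[CH:4]/OC(C)=O)=[C:8]=O`.

What do the structures say? The left side is a four-membered ring with a methoxy group, an acetoxy group and a carbonyl group on it. C5 bears the methoxy group, C4 bears the acetoxy group and C8 is the carbonyl carbon. The right side is an open chain, and each of these atoms keeps its group. C8-C4 breaks, C5-C7 drops to a single bond, and both C8-C5 and C7-C4 rise to double bonds.

The step drawn here, read from left to right, is an electrocyclic ring opening of a cyclobutenone to a vinylketene.

How high should the climb be? The forecaster reasoned that breaking a strong sigma bond would be the main cost. The forecaster argued that the methoxy group on C5 would donate into the developing ketene and stabilize its electron-poor carbon at the transition state. The forecaster thought that the acetoxy group on C4 would weaken the breaking bond somewhat. It reasoned that the acetyl part of that ester would temper the donation. The forecaster concluded that the substituents should lower the barrier moderately against an unsubstituted ring.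

How far should the breaking bond have stretched at the top? C8-C4 should be stretched beyond a normal single bond, but it should still be far from broken. The ring should still be recognizable there.

Where on the path should the transition state lie? The forecaster pictured it roughly midway between the two ends and concluded that it would be central.

Now the energy. What follows is electronic energy at ωB97M-V/def2-TZVP on geometries from B3LYP-D3(BJ)/def2-SVP in the gas phase wherever nothing else is named, with each barrier counted from the reactant at its lowest located minimum. For this ring opening the calculation arrives at a barrier in electronic energy above the reactant at its lowest located minimum at ωB97M-V/def2-TZVP//B3LYP-D3(BJ)/def2-SVP in the gas phase that comes to 31.0 kcal/mol. The blind forecast of 27.0 kcal/mol for the barrier in electronic energy above the reactant at its lowest located minimum at ωB97M-V/def2-TZVP//B3LYP-D3(BJ)/def2-SVP in the gas phase was 4.0 kcal/mol too low.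

How do the two ends of the step compare? Set against each other, the two sides give a reaction energy of 13.1 kcal/mol in electronic energy between the separate, relaxed molecules of the two sides at ωB97M-V/def2-TZVP//B3LYP-D3(BJ)/def2-SVP in the gas phase.

What happens to the breaking bond in the geometry? The optimised structures have C8-C4 measuring 1.56 Å at the reactant end of the path and C8-C4 measuring 2.19 Å at the transition state. The forecast of 2.10 Å for C8-C4 was 0.09 Å too short, which counts as a hit.

What charges do the two ends of that bond carry? Bond orders are Wiberg bond orders in the IAO basis and charges are IAO charges, at B3LYP-D3(BJ)/def2-SVP. One end carries 0.33 e on C8 at the reactant end of the path and 0.30 e on C8 at the transition state. The other end carries 0.03 e on C4 at the reactant end of the path and -0.01 e on C4 at the transition state.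

How far have the four bonds come at the saddle point? The bond that breaks shows a bond order of 0.36 for C8-C4. C8-C4 has covered 63% of the way to its product bond order. The three bonds that change their order show a bond order of 1.28 for C8-C5, a bond order of 1.35 for C7-C4 and a bond order of 1.35 for C5-C7. Along the path the bonds change in one stage. As for the position of the transition state on the path, the blind forecast that the transition state would be central does not hold: this is a late transition state.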